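`N[CH:6]([C:5](=O)O)/[CH:9]=[CH:3]\[CH3:4]`

You want the bonds to be made and broken between the named atoms C4, C5, C6 and H4: here is the reaction as drawn, `N[CH:6]([C:5](=O)O)/[CH:9]=[CH:3]\[CH3:4]>>N/[CH:6]=[CH:9]/[CH:3]=[CH2:4].O=[CH:5]O`. Steps of two public data sets, computed anew, with the same pattern of forming, breaking and order-changing bonds between the same elements make up its class.

What is the starting molecule? It is an amino acid with a carbon-carbon double bond in its chain. C6 carries the amino group, one hydrogen and the carboxylic acid carbon C5, and it is joined to the alkene carbon C9. C5 carries a carbonyl oxygen and a hydroxyl group. C9 is double-bonded to C3, each of the two with one hydrogen, and C3 bears the methyl carbon C4, which holds H4 among its three hydrogens.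

Which bond forms? C5-H4 forms, so H4 passes from C4 to C5. Which bonds break? C4-H4 breaks and C6-C5 breaks. You count one new bond and two lost ones, and the single molecule comes apart into two. And the three carbon-carbon bonds between C4 and C6? C4-C3 rises to a double bond, C9-C3 drops to a single bond, and C6-C9 rises to a double bond. At the saddle point the reacting atoms form a ring of six atoms: H4, C4, C3, C9, C6 and C5.

What do you hold at the end? You hold the diene `[CH2:4]=[CH:3]/[CH:9]=[CH:6]/N`, with the amino group on C6 and a methylene end at C4, and formic acid, `O=[CH:5]O`, in which C5 now bears the former H4.

Barriers from the minimum at the reactant end of the path, in electronic energy, in the gas phase, on geometries optimised at B3LYP-D3(BJ)/def2-SVP. This step's barrier is 58.6 kcal/mol at M06-2X/def2-TZVP and 59.9 kcal/mol at ωB97M-V/def2-TZVP: it moves by +1.3 kcal/mol. In its class, 30 steps computed alike, the same change comes to +1.0 kcal/mol in the median and to between +0.4 kcal/mol and +1.8 kcal/mol in eight of ten: this step lies inside that span. What to allow for on a next step of this class computed alike: 0.8 kcal/mol around the barrier at M06-2X/def2-TZVP with the class's median added, as in eight of ten or more of these steps. On this step itself 58.6 kcal/mol with the median added gives 59.6 kcal/mol, 0.3 kcal/mol from the 59.9 kcal/mol at ωB97M-V/def2-TZVP: within that allowance; with nothing added the two barriers lie 1.3 kcal/mol apart; this step is itself among the 30 steps counted.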